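Read off the structures as drawn, the reacting atoms of this case carry an acetyl group, a methyl group and a thiophene ring: `CC(=O)[N-:4][N+:5](C)=[CH2:6].c1csc([C:7]#[CH:2])c1>>CC(=O)[N:4]1[N:5](C)[CH2:6][C:7](c2cccs2)=[CH:2]1`. The step drawn here, read from left to right, is a 1,3-dipolar cycloaddition of an azomethine imine to an alkyne. The azomethine imine `CC(=O)[N-:4][N+:5](C)=[CH2:6]` has N4, N5 and C6 as a chain of three atoms. N4 bears a formal negative charge and the acetyl group, attached through its carbonyl carbon. N5 bears a formal positive charge and a methyl group, and it is double-bonded to C6, a methylene end with two hydrogens. The alkyne `c1csc([C:7]#[CH:2])c1` has a triple bond between C7 and C2. C7 carries the thiophene ring at the ring carbon next to sulfur, and C2 is the terminal carbon with one hydrogen. Two bonds form: C6-C7 and N4-C2. C6-N5 drops to a single bond. C7-C2, triple in the alkyne, is a double bond in the product. That product, `CC(=O)[N:4]1[N:5](C)[CH2:6][C:7](c2cccs2)=[CH:2]1`, is a five-membered ring of N4, N5, C6, C7 and C2, and it bears no formal charges. Each barrier stands above the separated molecules; one level serves throughout, B3LYP-D3(BJ)/def2-SVP, and the energies are electronic; the geometries are those optimised in the gas phase, and a solvent model enters by single-point energies on them. From the gas phase to a conductor-like polarizable continuum model of toluene this step's barrier goes from 7.5 kcal/mol to 9.0 kcal/mol, a shift of +1.5 kcal/mol with the change of medium. Among the steps counted for the class, 187 in all, a median shift of +1.7 kcal/mol is found, and a span of +1.0 kcal/mol to +3.0 kcal/mol for eight of ten; this step belongs to those counted and lies within that span. Where a further step of this class comes in, the estimate of the barrier in the conductor-like model of toluene is the value in the gas phase plus 1.7 kcal/mol; that estimate has a margin of 1.3 kcal/mol, the farthest that the span runs from its median; the margin tells how well the one medium's barrier can stand in for the other's, nothing on the continuum model's accuracy; at 1.3 kcal/mol the margin is over half of the median's 1.7 kcal/mol: the rule says which way the barrier shifts rather than how far. For the step at hand, 7.5 kcal/mol plus 1.7 kcal/mol gives 9.2 kcal/mol; the calculation in the conductor-like model of toluene gives 9.0 kcal/mol; the gap, 0.2 kcal/mol, lies inside the margin; the barrier in the gas phase, left as it is, lies 1.5 kcal/mol from the value computed in the conductor-like model of toluene.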